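The forecaster saw the structures, the bonds that change, the level and the medium. It saw no number of the calculation, so I start where it started, with the drawing.

Here is the step: `C[N-:6][N+:5]#[C:9]c1ccc([N+](=O)[O-])cc1.OC[C:1]#[CH:4]>>C[n:6]1[n:5][c:9](-c2ccc([N+](=O)[O-])cc2)[c:1](CO)[cH:4]1`.

As drawn, from left to right, this step is a 1,3-dipolar cycloaddition of a nitrile imine to an alkyne.

Partner A is `C[N-:6][N+:5]#[C:9]c1ccc([N+](=O)[O-])cc1`, which bears N5, N6 and C9, and partner B is `[CH:4]#[C:1]CO`, which bears C1 and C4.

I read the atoms one at a time. In partner A a methyl group is bonded to N6. N5 stands between N6 and C9, and C9 carries the nitroaryl ring. In partner B the hydroxymethyl group is on C1, and C4 is the terminal carbon with its hydrogen. Two bonds form, C9-C1 and N6-C4. The product has a five-membered ring with two neighbouring nitrogens. That is all the drawing gives me.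

Now I follow the forecaster. The forecaster reasoned that closing this ring would be strongly downhill. It concluded that the transition state should be early, with both forming bonds still long. The forecaster thought that the nitroaryl ring on C9 and the hydroxymethyl group on C1 would press against each other. It expected that contact to keep C9-C1 longer than N6-C4. For the barrier, the forecaster judged partner A to be a reactive dipole. It reasoned that the hydroxymethyl group would activate the alkyne only weakly, so that no strong electronic match should arise. The nitro group was expected to help the orbital interaction somewhat. The forecaster concluded with one figure for the barrier, counted from the complex of the two partners.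

I turn to the calculation and take the geometry before any energy. The calculation locates a saddle point with a single imaginary frequency of 351i cm-1. How far apart are the reacting atoms there? I take the bond at the nitroaryl carbon. The optimised structure has a C9-C1 distance of 2.37 Å at the transition state. The forecast of 2.40 Å for C9-C1 came out 0.03 Å too long, which counts as a hit. Now the bond at the methyl-bearing nitrogen. The same structure shows an N6-C4 distance of 2.35 Å. The forecast of 2.20 Å for N6-C4 came out 0.15 Å too short, which counts as a hit. For scale, I look at the other end of the path, which has a C9-C1 distance of 1.43 Å at the product end of the path and an N6-C4 distance of 1.36 Å.

Distances alone leave one question open: how much bonding is there at the saddle point? I need a measure for that. Bond orders are Wiberg bond orders in the IAO basis and charges are IAO charges, at B3LYP-D3(BJ)/def2-SVP. The two new bonds stand at a C9-C1 bond order of 0.20 at the transition state and an N6-C4 bond order of 0.21. Partner A's C9-N5 is drawn triple, and so is C1-C4 in partner B. At the saddle point I read a C9-N5 bond order of 2.06 and a C1-C4 bond order of 2.62. The two forming bonds have made 16% of their change in bond order on average. Concerning the place of the saddle point along the path, the blind forecast that the transition state would be early holds: the saddle point is early.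

I commit to that and go on to the shape of the path. The path runs in one stage. The structure has a synchronicity of 0.98 at the transition state. The reaction coordinate tells the same kind of thing from the motion of the atoms. C9-C1 makes up 55% of the stretching of the two forming bonds in the imaginary mode, and N6-C4 makes up 45% of the stretching of the two forming bonds in the imaginary mode. Charge moves between the partners as well. Partner A has given up 0.05 e of charge at the transition state, and partner B has taken up 0.05 e of charge at the transition state.

Energies are what remain, so I fix their convention. The level is ωB97M-V/def2-TZVP//B3LYP-D3(BJ)/def2-SVP in the gas phase, the energies are given in electronic energy and a barrier is counted from the complex of the two partners, unless something else is named. Each partner has to change shape on the way to the saddle point. The electronic distortion energy of partner A at B3LYP-D3(BJ)/def2-SVP in the gas phase, 10.8 kcal/mol, is larger than that of partner B, 5.3 kcal/mol. Then I put the pieces of the balance side by side. The 10.8 kcal/mol of electronic energy to distort partner A, the 5.3 kcal/mol of electronic energy to distort partner B and the electronic interaction energy of -12.4 kcal/mol between them add up to the barrier of 3.7 kcal/mol in electronic energy above the separated molecules at B3LYP-D3(BJ)/def2-SVP in the gas phase.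

Next I want the two ends of the path. The calculation gives a reaction energy of -110.8 kcal/mol in electronic energy between the minima at the two ends of the path at ωB97M-V/def2-TZVP//B3LYP-D3(BJ)/def2-SVP in the gas phase.

One height is left, the climb from the complex. For this step the figure is a barrier of 11.7 kcal/mol in electronic energy above the complex of the two partners at ωB97M-V/def2-TZVP//B3LYP-D3(BJ)/def2-SVP in the gas phase. The blind forecast of 14.0 kcal/mol for the barrier in electronic energy above the complex of the two partners at ωB97M-V/def2-TZVP//B3LYP-D3(BJ)/def2-SVP in the gas phase came out 2.3 kcal/mol too high.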